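`C[c:3]1[n:8][n:2][n:5](C2CC2)[n:9]1`

C3-N8 and N5-N2 are the two bonds that have to break in `C[c:3]1[n:8][n:2][n:5](C2CC2)[n:9]1>>C[C:3]#[N+:9][N-:5]C1CC1.[N:8]#[N:2]`, and no new bond forms between the labelled atoms. Two other bonds change without breaking: C3-N9 and N2-N8 stand inside the ring on the left side and are drawn as triple bonds on the right side.

Now the bookkeeping, as for any reaction I plan to run. The starting material is a tetrazole, a five-membered ring of one carbon and four nitrogens. Going round it, C3 is bonded to N8, N8 to N2, N2 to N5, N5 to N9, and N9 back to C3. C3 carries the methyl group and N5 carries the cyclopropyl group, so both substituents stand on ring atoms that are bonded to N9. N8 and N2 are the neighbouring pair with no substituent.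

Cut C3-N8 and N5-N2, and exactly that pair leaves the ring as dinitrogen, with N8 and N2 joined by a triple bond. What stays behind is an open chain: the methyl group on C3, then N9, then N5 with its cyclopropyl group. In that chain N9 is drawn with a formal positive charge and N5 with a formal negative charge, so the chain is a nitrile imine and is neutral overall. The three-membered ring of the cyclopropyl group is drawn whole on both sides, and the methyl group is untouched. Every atom on the left turns up on the right, and one molecule becomes two.

How high is the pass that this ring has to cross before it lets go of dinitrogen?

Energies are electronic, at B3LYP-D3(BJ)/def2-SVP; the barrier is counted from the minimum at the reactant end of the path; each number in a solvent rests on single points at the gas-phase geometries and is set against the gas phase; 0.5 kcal/mol or less counts as about the same. The calculation gives this ring opening a barrier of 43.8 kcal/mol in the gas phase. Acetonitrile raises the barrier by 2.0 kcal/mol in the conductor-like model and raises it by 2.9 kcal/mol in SMD. Toluene raises the barrier by 1.2 kcal/mol in the conductor-like model and raises it by 2.0 kcal/mol in SMD. Of the two solvents in the conductor-like model, acetonitrile gives the higher barrier, by 0.8 kcal/mol. By charge is meant the IAO charge. The labelled atoms are the five ring atoms as drawn, C3, N8, N2, N5 and N9, and at them C3-N8 and N5-N2 break while C3-N9 and N2-N8 end up drawn as triple bonds. The labelled atoms bear 0.52 e less charge, whatever its sign, at the transition state than at the reactant end of the path. Of every 100 steps computed alike whose labelled atoms bear over 0.10 e less charge, signs aside, at the transition state, acetonitrile in the conductor-like model lowers the barrier in 31, leaves it about the same in 35 and raises it in 34: this step is one of the 34 with the higher barrier; in SMD acetonitrile raises this step's barrier.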